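`[C@H]1(CC[CH2:3][N:1]([C:4]([CH2:5]N2CCN(CC2)C)=[O:6])[CH2:2]1)n1c2ncnc(N)c2c(n1)-c1ccc(Oc2ccccc2)cc1`

A: The part that moves is the bond C4-N1, which joins a carbonyl carbon to a ring nitrogen. Here is the whole molecule: `[C@H]1(CC[CH2:3][N:1]([C:4]([CH2:5]N2CCN(CC2)C)=[O:6])[CH2:2]1)n1c2ncnc(N)c2c(n1)-c1ccc(Oc2ccccc2)cc1`.

B: C4 carries O6 and C5, and C5 leads on to a piperazine ring with a methyl group on its far nitrogen. N1 sits in a piperidine ring, with C2 and C3 as its ring neighbours.

A: What happens here is a rotation around the bond from carbon to nitrogen in a tertiary amide.

B: The ring arms on N1 differ. C2 is bonded to a stereocentre that bears a pyrazolopyrimidine, and that bicycle carries an amino group and a phenoxyphenyl group. C3 is bonded to a plain methylene.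

A: The coordinates and energies were taken from OrbMol v2, which is a neural network potential.

B: The drawing leaves several questions open. Which arm faces O6, and does that change? How far do the angles about the axis travel? Does the axis stretch on the way? What becomes of the geometry at N1?

A: C3 and C2 trade places: C3 is on the side of O6 before the turn, C2 after the turn. C5-C4 turns as well on the way. At the transition state the dihedral angle O6-C4-N1-C3 comes to 64°; it is about 0° before the turn and about -175° after the turn. The torsion O6-C4-N1-C2 runs from about -175° before the turn to -63° at the saddle and to about 0° after the turn.

B: And the bonds around the axis?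

A: C4-N1 is 1.36 Å before the turn, 1.44 Å at the saddle and 1.36 Å after the turn. At the saddle point C4-O6 comes to 1.20 Å; it is 1.22 Å before the turn and 1.22 Å after the turn. C4-C5 reads 1.52 Å in the transition state, against 1.53 Å before the turn and 1.53 Å after the turn.

B: What about the ring nitrogen itself, and where do its arms go?

A: At the saddle point the sum of the three bond angles at N1 comes to about 335°; it is 360° before the turn and 360° after the turn. At the transition state both groups on N1 lean toward O6, one on each face of the carbonyl plane.

B: The potential was trained to match ωB97M-V/def2-TZVPD.

A: Then on to the energies. What does the crossing cost?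

B: The zero is the starting minimum, with gas-phase electronic energy, if nothing else is said.

A: The molecule makes a climb of 16.7 kcal/mol in electronic energy to the saddle point.

B: One starting conformer underlies the barrier.

A: Alongside it stands 16.1 kcal/mol as the free energy of activation at 298 K (Grimme's treatment of low modes). How do the two ends of the path compare?

B: The end minus the start comes to 0.2 kcal/mol in electronic energy, and the two count as level. In free energy at 298 K, end minus start is -0.8 kcal/mol.

A: Only one of the two paths over the top was calculated.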